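`[CH:7]#[N+:5][NH-:9].COc1ccc(S(=O)(=O)[C:8]#[N:1])cc1`

The question is what putting a 4-methoxyphenyl group in place of a methyl group on the sulfonyl sulfur does to the step that builds the ring.

Both reactions use the same small partner, `[CH:7]#[N+:5][NH-:9]`, a chain of C7, N5 and N9. Both also use a cyano group on a sulfonyl sulfur, with C8 bonded to that sulfur and N1 at the end of the triple bond. The 4-methoxyphenyl member is drawn as `[CH:7]#[N+:5][NH-:9].COc1ccc(S(=O)(=O)[C:8]#[N:1])cc1>>COc1ccc(S(=O)(=O)[c:8]2[nH:9][n:5][cH:7][n:1]2)cc1`, and the methyl member as `[CH:7]#[N+:5][NH-:9].CS(=O)(=O)[C:8]#[N:1]>>CS(=O)(=O)[c:8]1[nH:9][n:5][cH:7][n:1]1`. In each of them C7-N1 forms and N9-C8 forms. Each product has a ring of five atoms, and the sulfonyl group stays on that ring.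

Only the group on the sulfur differs. C8 gains a bond, and the sulfur stands between C8 and the varied group, one atom removed from the reacting carbon. What does this remote exchange do to the barrier? And what happens at the two transition states?

Energies come in here: barriers are counted from the separated molecules; unless something else is named they are given in electronic energy, in the gas phase, at ωB97M-V/def2-TZVP//B3LYP-D3(BJ)/def2-SVP. For the exchange itself, going from the methyl member to the 4-methoxyphenyl member raises the barrier in electronic energy above the separated molecules at ωB97M-V/def2-TZVP//B3LYP-D3(BJ)/def2-SVP in the gas phase by 2.3 kcal/mol, from 1.2 kcal/mol to 3.5 kcal/mol.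

Now the two transition states. Bond orders are Wiberg bond orders in the IAO basis and charges are IAO charges, at B3LYP-D3(BJ)/def2-SVP. In position along the path, the transition state is early in both members. C8 carries the sulfur. The next bond to ask about is N9-C8, then C7-N1. How far has each of the two come in each member, and how evenly do they change? What charges sit on C8 and N9, the atoms of the one bond, and on C7 and N1, the atoms of the other? The two members are about the same in the mean share of their change in bond order that the two forming bonds have made, the charge on C7, the charge on N9, the charge on N1, the charge on C8 and the synchronicity, all at the transition state.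

Each member ends in its own ring product. For these two ends, the reaction energy in electronic energy between the separate, relaxed molecules of the two sides at ωB97M-V/def2-TZVP//B3LYP-D3(BJ)/def2-SVP in the gas phase for the 4-methoxyphenyl member, -92.7 kcal/mol, is higher than that for the methyl member, -93.9 kcal/mol.

A last question concerns method: how far does the effect on the barrier hang on the level? The barrier in electronic energy above the separated molecules at B3LYP-D3(BJ)/def2-SVP in the gas phase for the methyl member, -3.0 kcal/mol, is lower than that for the 4-methoxyphenyl member, -1.1 kcal/mol.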